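How far apart are the barriers that two kinds of calculation give for this step between formamide and an amine, and what do I allow for on a next step of its class?

Start with what sits on the reacting atoms in the drawing, `N[CH:9]=[O:7].CC[CH:8](C)[NH2:3]>>N[CH2:9][OH:7].[H]/[N:3]=[C:8](/C)CC`: C9 is a carbonyl carbon bearing an amino group and one hydrogen, and C8 bears a methyl group, an ethyl group, H8 and the nitrogen N3. Sorted by what happens to the bonds, this step stands with steps that start from two molecules, from a public data set, recomputed alike, in which likewise a carbon-hydrogen bond forms, a hydrogen-oxygen bond forms, a carbon-hydrogen bond breaks, a hydrogen-nitrogen bond breaks, a carbon-nitrogen single bond becomes a double bond and a carbon-oxygen double bond becomes a single bond. The class takes in which changing bonds share an atom and leaves out all else in a structure; in size the members go up to 9 non-hydrogen atoms.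

One partner is formamide, with the double bond C9-O7. The other is a primary amine, whose nitrogen N3 carries H3 and one further hydrogen. Two hydrogens change molecule here. The H8-C8 bond breaks and the C9-H8 bond forms, taking H8 from the carbon of the amine to the carbonyl carbon. The H3-N3 bond breaks and the O7-H3 bond forms, taking H3 from the nitrogen to the carbonyl oxygen. C9-O7 drops to a single bond, and C8-N3 rises to a double bond. At the saddle point the reacting atoms C9, O7, H3, N3, C8 and H8 form a ring of six atoms. The products are an amino alcohol, in which C9 bears two hydrogens, the amino group and the hydroxyl group of O7, and an imine, in which N3 bears one hydrogen and C8 has no hydrogen.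

Both barriers are electronic energies in the gas phase, counted from the separated molecules, on geometries from B3LYP-D3(BJ)/def2-SVP. Between B3LYP-D3(BJ)/def2-SVP and ωB97M-V/def2-TZVP this step's barrier moves by +7.5 kcal/mol: from 38.1 kcal/mol to 45.6 kcal/mol. The 47 steps of its class computed alike show +9.7 kcal/mol in the median for that change, eight of ten between +8.6 kcal/mol and +10.5 kcal/mol: this step lies under the lower end of that span. What carries over to a next step computed alike is the barrier at B3LYP-D3(BJ)/def2-SVP plus the class's median, with an allowance of 1.1 kcal/mol, as an estimate of the barrier at ωB97M-V/def2-TZVP: the sum lay that near in eight of ten or more of the steps counted. If nothing is added, this step's barrier at B3LYP-D3(BJ)/def2-SVP is 7.5 kcal/mol off the one at ωB97M-V/def2-TZVP; the sum with the median, 47.8 kcal/mol, is 2.2 kcal/mol off, outside the allowance. The 47 steps counted include this step.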